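Chloro member: `CC(C)(C)[C:7]#[N+:5][CH2-:6].Cl[C:4]#[CH:8]>>CC(C)(C)[C:7]1=[N:5][CH2:6][CH:8]=[C:4]1Cl`. Bromo member: `CC(C)(C)[C:7]#[N+:5][CH2-:6].Br[C:4]#[CH:8]>>CC(C)(C)[C:7]1=[N:5][CH2:6][CH:8]=[C:4]1Br`.

The pair shown is made of two reactions of a single class: each time, from left to right as drawn, a 1,3-dipolar cycloaddition of a nitrile ylide to an alkyne.

Same in both: the nitrile ylide on the left, with a tert-butyl group on C7, C7 triple-bonded to N5, a positive charge on N5 and a negative charge on the methylene carbon C6. Its partner on the left is a terminal alkyne, C4 triple-bonded to C8, with one hydrogen on C8 and a halogen on C4. Each right-hand side is a single neutral molecule with a five-membered ring. In ring order the atoms are C7, N5, C6, C8 and C4, and C4 closes back onto C7. Two bonds form, C7-C4 and C6-C8; the left-hand side has neither. No bond is gone outright. C4-C8 is triple on the left and double on the right. The link between C7 and N5 is also triple on the left and double on the right, and both formal charges are gone. The one group that changes is the halogen: chlorine in the chloro member, bromine in the bromo member. On each side it stands on C4, an atom whose bonds change: on the left an alkyne carbon, on the right the ring carbon joined to C7 and double-bonded to C8.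

One definition serves both members: right-hand side less left-hand side, taken between the separate, relaxed molecules of the two sides; only the level changes; the reaction energies stay electronic and in the gas phase; the four numbers rest on the structures optimised at B3LYP-D3(BJ)/def2-SVP; lower means further towards the negative; at 1.0 kcal/mol or less apart, two reaction energies are too close to call. For the reaction energy at B3LYP-D3(BJ)/def2-SVP the calculation returns -100.4 kcal/mol for the chloro member and -99.2 kcal/mol for the bromo member; the chloro member's reaction energy is the lower of the two, by 1.2 kcal/mol. The reaction energies at ωB97M-V/def2-TZVP are -102.9 kcal/mol (the chloro member) and -102.1 kcal/mol (the bromo member): too close to call, the difference being 0.8 kcal/mol. The difference, the bromo member's reaction energy less the chloro member's, is what a formal exchange would cost or give: the bromo member's reaction forwards together with the chloro member's backwards. Between B3LYP-D3(BJ)/def2-SVP and ωB97M-V/def2-TZVP the shifts in reaction energy are -2.5 kcal/mol for the chloro member, -2.9 kcal/mol for the bromo member; that takes the difference from +1.2 kcal/mol to +0.8 kcal/mol: a change of 0.4 kcal/mol. In this class, where 330 pairs of 305 reactions are counted, the median sizes are 2.9 kcal/mol for the shift of a reaction energy and 0.4 kcal/mol for the change of a difference; in eight pairs out of ten the change stays at 0.7 kcal/mol or less; of 193 pairs with a lower member at B3LYP-D3(BJ)/def2-SVP, that member is still the lower at ωB97M-V/def2-TZVP in 174, the other one in none, and the call is too close in 19; this pair was itself counted for the class. For one more pair from the class, the difference at B3LYP-D3(BJ)/def2-SVP is kept as the estimate at ωB97M-V/def2-TZVP, with 0.7 kcal/mol either way covering eight cases out of ten; the ranking is kept in 174 of 193 ranked pairs; single reaction energies are shifted at least twice as much, 2.9 kcal/mol against 0.4 kcal/mol in the median; whether either level is right in itself, these counts do not say. This pair's own difference changes by 0.4 kcal/mol between the two settings, within the rule's 0.7 kcal/mol; at B3LYP-D3(BJ)/def2-SVP the lower reaction energy belongs to the chloro member; at ωB97M-V/def2-TZVP the call is too close.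

How often such an estimate holds was counted on some computed cases of the class; for further cases it may hold less often.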